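A: Start with the drawn structures, `C[Si](C)(C)C[C@@H:5]1[C:7](C)=[C:2](C)[C:6]1=O>>C[Si](C)(C)C/[CH:5]=[C:7](\C)[C:2](C)=[C:6]=O`. On the left, C5, C7, C2 and C6 form a four-membered ring. C6 is the carbonyl carbon. C5 carries a hydrogen and the trimethylsilylmethyl group, and C7 and C2 each carry a methyl group.

B: Which neighbours does C5 have in the ring?

A: C6 on one side and C7 on the other. The ring's carbon-carbon double bond lies between C7 and C2.

B: And on the right?

A: C6-C5 breaks and the ring is gone. C7-C5 rises to a double bond, C6-C2 rises to a double bond, and C2-C7 drops to a single bond. C6 keeps its oxygen, and each methyl group stays on its carbon.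

A: As drawn, from left to right, this step is an electrocyclic ring opening of a cyclobutenone to a vinylketene.

B: Where do the structures of the path come from?

A: The saddle point and the minima on both sides were optimised at B3LYP-D3(BJ)/def2-SVP. Every other level is a single point on those geometries.

B: Then I have three questions. How high is the barrier at the geometry's own level? What does going to B3LYP-D3(BJ)/def2-TZVP do to it? What does going to ωB97X-D/def2-TZVP do to it?

A: One convention covers the energies: barriers are counted from the reactant at its lowest located minimum; unless something else is named they are given in electronic energy, in the gas phase, at B3LYP-D3(BJ)/def2-SVP.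

B: Give me the shifts before the barriers. Begin with B3LYP-D3(BJ)/def2-TZVP.

A: In the calculation, going from B3LYP-D3(BJ)/def2-SVP to B3LYP-D3(BJ)/def2-TZVP//B3LYP-D3(BJ)/def2-SVP, in electronic energy in the gas phase, lowers the barrier, counted from the reactant at its lowest located minimum, by 1.6 kcal/mol.

B: And ωB97X-D/def2-TZVP?

A: As computed, going from B3LYP-D3(BJ)/def2-SVP to ωB97X-D/def2-TZVP//B3LYP-D3(BJ)/def2-SVP, in electronic energy in the gas phase, raises the barrier, counted from the reactant at its lowest located minimum, by 3.4 kcal/mol.

B: Now the barriers themselves, in that order of levels.

A: By the calculation, keeping the structures of the saddle point and of the minima on both sides as B3LYP-D3(BJ)/def2-SVP gave them, the barrier in electronic energy above the reactant at its lowest located minimum in the gas phase is 26.6 kcal/mol at B3LYP-D3(BJ)/def2-SVP, 25.0 kcal/mol at B3LYP-D3(BJ)/def2-TZVP and 30.1 kcal/mol at ωB97X-D/def2-TZVP.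

B: What about the two sides of the step, set against each other?

A: The calculation finds a reaction energy of 3.4 kcal/mol in electronic energy between the separate, relaxed molecules of the two sides at B3LYP-D3(BJ)/def2-SVP in the gas phase. Next comes a reaction energy of 0.0 kcal/mol in electronic energy between the separate, relaxed molecules of the two sides at B3LYP-D3(BJ)/def2-TZVP//B3LYP-D3(BJ)/def2-SVP in the gas phase. The third entry is a reaction energy of 4.9 kcal/mol in electronic energy between the separate, relaxed molecules of the two sides at ωB97X-D/def2-TZVP//B3LYP-D3(BJ)/def2-SVP in the gas phase.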